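What happens to the atoms in `CC(=O)OC[C:2]1=[C:8](C)[C:1](=[O:9])[C:7](=[O:10])[O:5]1>>CC(=O)OC[C:2]([C:8](C)=[C:1]=[O:9])=[O:5].[C-:7]#[O+:10]`, and which bonds have to change?

Two bonds have to break, O5-C7 and C7-C1, and no bond forms between atoms that were unbonded in the reactant.

The step drawn here, read from left to right, is a loss of carbon monoxide from a furan-2,3-dione to an alpha-oxoketene.

The reactant is a five-membered ring of O5, C2, C8, C1 and C7, with a double bond between C2 and C8 and two neighbouring carbonyl groups: C1 carries O9, and C7 carries O10. Outside the ring, C2 bears an acetoxymethyl group and C8 a methyl group. With O5-C7 and C7-C1 broken, C7 leaves with O10 as carbon monoxide, drawn with a triple bond, a formal negative charge on C7 and a formal positive charge on O10. The other product is an open chain. In it, O5-C2 rises to a double bond, which gives a ketone at C2, and C8-C2 drops to a single bond. C1-C8 rises to a double bond, and C1 now stands between C8 and O9 with a double bond to each.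

The level is B3LYP-D3(BJ)/def2-SVP throughout, and the kind of energy is electronic; the geometries are those optimised in the gas phase, and a solvent model enters by single-point energies on them; barriers are heights above the reactant at its lowest located minimum. For this step the calculation gives a barrier of 32.0 kcal/mol in a conductor-like polarizable continuum model of acetonitrile and of 33.1 kcal/mol in the SMD (solvation model based on density) continuum model of acetonitrile, and the shift is +1.1 kcal/mol. Across the 368 steps counted in this class, the shift of the barrier has +1.2 kcal/mol as its median and +0.9 kcal/mol to +1.5 kcal/mol as the span of eight in ten; this step, itself counted, lies within that span. Should a further step of the class come up, the barrier in the conductor-like model of acetonitrile plus 1.2 kcal/mol serves as the estimate of the one in the SMD model of acetonitrile, the margin being 0.3 kcal/mol, the span's greatest distance from the median; the margin tells how well the one model's barrier can stand in for the other's, nothing on either model's accuracy. Carried out on this step, the rule gives 32.0 kcal/mol plus 1.2 kcal/mol, that is 33.2 kcal/mol; the calculation in the SMD model of acetonitrile gives 33.1 kcal/mol, so that 0.1 kcal/mol lies between the two, inside the margin; with nothing added the gap would be 1.1 kcal/mol.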